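Bond to make in `C/[N:2]=[CH:5]/[N-:8][N+:6]#[C:9]c1ccccc1Cl>>C[n:2]1[cH:5][n:8][n:6][c:9]1-c1ccccc1Cl`: C9-N2, and there is no bond to break. Reading the left side atom by atom: N2 carries the methyl group and is drawn double to C5, C5 carries one hydrogen and is joined to N8, N8 is joined to N6, and N6 is drawn triple to C9, which carries the chlorophenyl ring with its chlorine ortho to the attachment point. N8 has the formal minus charge and N6 the formal plus. The right side is a neutral molecule with a five-membered ring, and the methyl group and the chlorophenyl ring are still there as substituents. Both formal charges are gone on the right. There, N2 is bonded to the methyl carbon, C5 and C9, and C9 is bonded to N2, N6 and the chlorophenyl ring. C5 keeps its hydrogen. N8 and N6 stay joined to each other and carry only ring bonds on the right. The chain on the left runs N2, C5, N8, N6, C9, and C9-N2 closes the ring by joining its two ends.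

The step drawn here, read from left to right, is a ring closure of an N-imidoyl nitrile imine to a 4H-1,2,4-triazole.

Convention for later: bond orders are Wiberg bond orders in the IAO basis and charges are IAO charges. In the drawing, C5-N2 drops to a single bond and N8-C5 rises to a double bond. C9-N6 is the triple bond on the left and drops to a double bond. What I want from the path is its height and where along it the saddle point lies. For the energies, here the level is B3LYP-D3(BJ)/def2-SVP in the gas phase, energies are told in electronic energy and a barrier is measured from the minimum at the reactant end of the path, save where something else is named.

The path runs in one stage. The pair to watch along the path is C9 and N2. At 2% of the stretch of the path in which the bonds change, the electronic energy at B3LYP-D3(BJ)/def2-SVP in the gas phase is 6.0 kcal/mol above the minimum at the reactant end of the path, with C9-N2 at 2.60 Å (bond order 0.12).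

Where does the transition state lie? The transition state comes at 20% of the stretch of the path in which the bonds change. How far has C9-N2 come there? Early or late is judged here by the bond order: the forming bond has come 13% of its way at the transition state (early under 40%, late over 60%), which makes it early; the place on the way, in per cent of the stretch, is a second measure. How high is that saddle point? The calculation gives a barrier of 6.7 kcal/mol in electronic energy above the minimum at the reactant end of the path at B3LYP-D3(BJ)/def2-SVP in the gas phase, alongside a barrier of 5.4 kcal/mol in electronic energy above the minimum at the reactant end of the path at ωB97M-V/def2-TZVP//B3LYP-D3(BJ)/def2-SVP in the gas phase.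

At what point of the stretch does C9-N2 reach the middle of its change? C9-N2 has made half of its change by 55% of the stretch of the path in which the bonds change.

Toward the close of the stretch, the bond to read is again C9-N2. At 99% of the stretch of the path in which the bonds change, the electronic energy at B3LYP-D3(BJ)/def2-SVP in the gas phase is 32.6 kcal/mol below the minimum at the reactant end of the path, with C9-N2 at 1.46 Å (bond order 1.13). The point at 99% of that stretch is not the path's end: its energy stands 16.2 kcal/mol above the minimum at the product end of the path. The step has a reaction energy of -48.8 kcal/mol in electronic energy between the minima at the two ends of the path at B3LYP-D3(BJ)/def2-SVP in the gas phase. On the same geometries the more reliable ωB97M-V/def2-TZVP gives this step a reaction energy of -58.8 kcal/mol.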